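`c1ccc([C:3]2=[C:4](c3ncco3)[CH2:8][N:9]=[N:7][CH2:6]2)cc1`

Two bonds have to be broken, C8-N9 and C6-N7, in the reaction `c1ccc([C:3]2=[C:4](c3ncco3)[CH2:8][N:9]=[N:7][CH2:6]2)cc1>>c1ccc([C:3]([C:4](c2ncco2)=[CH2:8])=[CH2:6])cc1.[N:9]#[N:7]`. The step drawn here, read from left to right, is a retro-Diels-Alder loss of dinitrogen from a 3,6-dihydropyridazine to a diene. The left side is one molecule, whose six-membered ring holds two neighbouring nitrogen atoms and four carbon atoms. C3 and C4 share the carbon-carbon double bond of that ring, and N7 and N9 share its nitrogen-nitrogen double bond. The methylene carbon C6 links C3 to N7, and the methylene carbon C8 links C4 to N9. C3 carries a phenyl group. C4 carries an oxazole ring, attached through the carbon that lies between the nitrogen and the oxygen of that ring. The right side is two molecules. One is dinitrogen, made up of N7 and N9, whose bond N7-N9 is triple on this side. The other is an open-chain diene whose carbon backbone runs C6, C3, C4, C8. Within that backbone, C8-C4 rises to a double bond, C3-C6 rises to a double bond, and C4-C3 drops to a single bond. C3 and C4 are the two inner carbons of the diene, and C6 and C8 are its two methylene ends, each bonded to one carbon and two hydrogens. Every multiple bond of the right side joins two atoms that are already bonded on the left, and no pair of atoms that stand apart on the left is bonded on the right. Electronic energies in the gas phase are used throughout; reaction energies are differences between the separate, relaxed molecules of the two sides; only the level of the energy changes: the geometries are those of B3LYP-D3(BJ)/def2-SVP. For this step the calculation gives a reaction energy of -27.7 kcal/mol at B3LYP-D3(BJ)/def2-SVP and of -34.1 kcal/mol at B3LYP-D3(BJ)/def2-TZVP, a shift of -6.4 kcal/mol. In this class, with 345 steps counted, the same change of level shifts the reaction energy by -6.1 kcal/mol in the median, by -6.6 kcal/mol to -5.5 kcal/mol in eight of ten; this step is among those counted and lies inside that span. Given a further step of the class, take 6.1 kcal/mol off the value at B3LYP-D3(BJ)/def2-SVP, and the result estimates its reaction energy at B3LYP-D3(BJ)/def2-TZVP; the margin is 0.6 kcal/mol, that span's farthest reach from its median; it is the shift's spread that the margin measures: how near either level comes to the true value is another matter. For this step the rule yields -27.7 kcal/mol less 6.1 kcal/mol, that is -33.8 kcal/mol; the value computed at B3LYP-D3(BJ)/def2-TZVP is -34.1 kcal/mol, 0.3 kcal/mol away, inside the margin.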